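A forecaster working blind could see the drawn structures, the bonds that change, the level, the medium and the question asked, and could see no number of the calculation. The step as drawn is `CC[B:7](CC)[C@@H:6]1[CH:4]=[CH:5][CH:8]=[CH:2]1>>CC[B:7](CC)[C@H:4]1[CH:6]=[CH:2][CH:8]=[CH:5]1`. The step drawn here, read from left to right, is a [1,5]-sigmatropic shift of a boryl group around a cyclopentadiene ring. The molecules on the two sides of this step are the same, though atoms have changed places: the step is degenerate.

The ring has five atoms, in the order C6, C4, C5, C8 and C2, and C2 closes back onto C6. The boron atom B7 has three carbon neighbours: the two ethyl groups and the ring carbon C6. C6 is bonded to both C4 and C2, so C4 is a direct neighbour of the carbon that bears boron. In the reactant, the ring double bonds are C4-C5 and C8-C2. In the product, they are C6-C2 and C5-C8. As drawn, B7-C4 forms and B7-C6 breaks, C4-C5 and C8-C2 drop to single bonds, and C6-C2 and C5-C8 rise to double bonds.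

The forecaster reasoned that reactant and product were one compound with only the labels moved. It concluded that the transition state must sit at the symmetric point with boron bridging C4 and C6 equally. The forecaster reasoned that the empty orbital on boron would interact with the ring pi system across the C4-C6 edge. It thought that the electrons of the breaking bond would pass into that pi system, and it concluded that the migrating group would never be starved of electrons. The forecaster judged the five-membered ring small enough to reach the bridged geometry with little distortion. An easy shift was therefore expected. For the lengths, the forecaster reasoned from a normal boron-carbon single bond and pictured boron over the midpoint of the C4-C6 edge. Each partial bond should then be stretched beyond that normal value by the same amount.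

In the calculation, the reactant has B7-C6 at 1.61 Å at the reactant end of the path, and the product has B7-C4 at 1.61 Å at the product end of the path. Between these ends lies a saddle point with a single imaginary frequency of 259i cm-1. B7-C4 makes up 50% of the stretching of the two forming and breaking bonds in the imaginary mode, and B7-C6 makes up 50% of the stretching of the two forming and breaking bonds in the imaginary mode. The optimised saddle point has B7-C4 at 1.78 Å at the transition state. The forecast of 1.90 Å for B7-C4 was 0.12 Å too long, which counts as a hit. Its other boron-carbon contact shows B7-C6 at 1.79 Å. The forecast of 1.90 Å for B7-C6 was 0.11 Å too long, which counts as a hit.

The next question is how far the bonds have come. Charges are IAO charges and bond orders are Wiberg bond orders in the IAO basis, at B3LYP-D3(BJ)/def2-SVP. Around boron, the structure has a B7-C4 bond order of 0.54 at the transition state and a B7-C6 bond order of 0.53. Within the ring, it has a C6-C2 bond order of 1.29 and a C5-C8 bond order of 1.45, with a C4-C5 bond order of 1.29 and a C8-C2 bond order of 1.44. B7-C4 stands at 55% of its change in bond order, and B7-C6 stands at 46% of its change in bond order. The two forming and breaking bonds have made 50% of their change in bond order on average. The blind forecast that the transition state would be central holds: the saddle point is central.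

The remaining question is the height of the path. What follows is electronic energy at ωB97M-V/def2-TZVP on geometries from B3LYP-D3(BJ)/def2-SVP in the gas phase wherever nothing else is named, with each barrier counted from the minimum at the reactant end of the path. Between the two ends, the calculation has a 0.3 kcal/mol reaction energy in electronic energy between the minima at the two ends of the path at ωB97M-V/def2-TZVP//B3LYP-D3(BJ)/def2-SVP in the gas phase. The climb to the saddle point comes out as a barrier of 3.2 kcal/mol in electronic energy above the minimum at the reactant end of the path at ωB97M-V/def2-TZVP//B3LYP-D3(BJ)/def2-SVP in the gas phase. The blind forecast of 10.0 kcal/mol for the barrier in electronic energy above the minimum at the reactant end of the path at ωB97M-V/def2-TZVP//B3LYP-D3(BJ)/def2-SVP in the gas phase was 6.8 kcal/mol too high.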